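In the reactant `CCC(C)(C)[CH:3]=[O+:1][BH-:7](C)C`, C3 carries one hydrogen and a quaternary carbon with two methyl groups and an ethyl group, and O1, the atom next to it, bears a formal positive charge. B7 stands on O1 with a formal negative charge, two methyl groups and the hydrogen H7. The step as drawn is `CCC(C)(C)[CH:3]=[O+:1][BH-:7](C)C>>CCC(C)(C)[CH2:3][O:1][B:7](C)C`. The step drawn here, read from left to right, is a hydride shift from boron to carbon in the Lewis adduct of a borane and a carbonyl compound. H7 ends on C3: the H7-C3 bond forms, B7-H7 breaks, and C3-O1 drops to a single bond. Both formal charges are gone in the product. The saddle point and the minima on both sides were optimised at B3LYP-D3(BJ)/def2-SVP, and each other level named below is a single point on those structures. How high is the barrier to this step at each level, what reaction energy does each level give, and how far do the barriers differ from the value at the geometry's own level?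

The setting, unless another is named: electronic energy, B3LYP-D3(BJ)/def2-SVP, the gas phase, with a barrier measured from the reactant at its lowest located minimum. The transfer of H7 from B7 to C3 has to pass a 12.9 kcal/mol barrier above the reactant at its lowest located minimum, in electronic energy at B3LYP-D3(BJ)/def2-SVP in the gas phase. The first single point gives a 14.5 kcal/mol barrier above the reactant at its lowest located minimum, in electronic energy at B3LYP/6-31G(d)//B3LYP-D3(BJ)/def2-SVP in the gas phase. The next one returns a 12.9 kcal/mol barrier above the reactant at its lowest located minimum, in electronic energy at B3LYP-D3(BJ)/def2-TZVP//B3LYP-D3(BJ)/def2-SVP in the gas phase. Two single points remain: one yields a 12.7 kcal/mol barrier above the reactant at its lowest located minimum, in electronic energy at ωB97X-D/def2-SVP//B3LYP-D3(BJ)/def2-SVP in the gas phase, the other a 12.4 kcal/mol barrier above the reactant at its lowest located minimum, in electronic energy at ωB97X-D/def2-TZVP//B3LYP-D3(BJ)/def2-SVP in the gas phase.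

Now the reaction energies. The path to the product `CCC(C)(C)COB(C)C` ends with a reaction energy that comes to -43.4 kcal/mol between the reactant and the product, each at its lowest located minimum, in electronic energy at B3LYP-D3(BJ)/def2-SVP in the gas phase. The single points continue with a reaction energy that comes to -41.8 kcal/mol between the reactant and the product, each at its lowest located minimum, in electronic energy at B3LYP/6-31G(d)//B3LYP-D3(BJ)/def2-SVP in the gas phase. Then comes a reaction energy that comes to -42.2 kcal/mol between the reactant and the product, each at its lowest located minimum, in electronic energy at B3LYP-D3(BJ)/def2-TZVP//B3LYP-D3(BJ)/def2-SVP in the gas phase. The two remaining levels give a reaction energy that comes to -45.3 kcal/mol between the reactant and the product, each at its lowest located minimum, in electronic energy at ωB97X-D/def2-SVP//B3LYP-D3(BJ)/def2-SVP in the gas phase and a reaction energy that comes to -44.3 kcal/mol between the reactant and the product, each at its lowest located minimum, in electronic energy at ωB97X-D/def2-TZVP//B3LYP-D3(BJ)/def2-SVP in the gas phase.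

How far does each barrier lie from the value at the geometry's own level? Going from B3LYP-D3(BJ)/def2-SVP to B3LYP/6-31G(d)//B3LYP-D3(BJ)/def2-SVP, in electronic energy in the gas phase, raises the barrier, counted from the reactant at its lowest located minimum, by 1.6 kcal/mol. Next, going from B3LYP-D3(BJ)/def2-SVP to B3LYP-D3(BJ)/def2-TZVP//B3LYP-D3(BJ)/def2-SVP, in electronic energy in the gas phase, moves the barrier, counted from the reactant at its lowest located minimum, by 0.0 kcal/mol: the two values count as about the same. For the third single point, going from B3LYP-D3(BJ)/def2-SVP to ωB97X-D/def2-SVP//B3LYP-D3(BJ)/def2-SVP, in electronic energy in the gas phase, moves the barrier, counted from the reactant at its lowest located minimum, by 0.2 kcal/mol: the two values count as about the same. For the last, going from B3LYP-D3(BJ)/def2-SVP to ωB97X-D/def2-TZVP//B3LYP-D3(BJ)/def2-SVP, in electronic energy in the gas phase, moves the barrier, counted from the reactant at its lowest located minimum, by 0.5 kcal/mol: the two values count as about the same.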